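Note to self on one addition step, written so I can retrace it later. The forecaster could see the structures, the bonds that change, the level, the medium and what was asked; it could see no number of the calculation. Here is the step as drawn: `CO[C:9](=O)[CH-:8]S(C)(=O)=O.C=C(Br)[C:1](=[O:2])[O:7]C>>C=C(Br)[C@:1]([C@@H:8](S(C)(=O)=O)[C:9](=O)OC)([O-:2])[O:7]C`. As drawn, from left to right, this step is a 1,2-addition of a nucleophile to the carbonyl group of an unsaturated carbonyl compound. Partner A is `CO[C:9](=O)[CH-:8]S(C)(=O)=O`, which bears C8 and C9, and partner B is `C=C(Br)[C:1](=[O:2])[O:7]C`, which bears C1, O2 and O7.

Reading the drawing first. C8 carries the formal negative charge and bears one hydrogen, the ester group and the methylsulfonyl group. C1 is the carbonyl carbon of partner B. It is bonded to O2, to O7 and to the carbon that holds the bromine and the methylene end. C8-C1 forms, and C1-O2 drops to a single bond. No bond breaks as drawn, and the formal negative charge ends up on O2.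

Now the forecaster's line of thought. The forecaster reasoned that the anion at C8 would be a weak nucleophile. It reasoned that pulling the delocalized charge back onto carbon would cost energy. The forecaster thought that donation from O7 would leave the carbonyl of partner B comparatively electron-rich. It expected the vinyl group and the bromine to help a little by withdrawing. The forecaster judged that the tetrahedral alkoxide would be a marginally stable adduct. It expected the transition state to lie toward the product side for that reason, with the forming bond already substantially shortened. The forecaster concluded with three expectations: a value for the barrier, a length for C8-C1 at the transition state, and a late transition state.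

Now to the calculation. From here on, what follows is free energy (low modes after Grimme, 1 atm) at ωB97M-V/def2-TZVP on geometries from B3LYP-D3(BJ)/ma-def2-SVP (with p functions on hydrogen) in a conductor-like polarizable continuum model of dimethyl sulfoxide, with each barrier counted from the complex of the two partners, wherever nothing else is named; the geometries were optimised in that medium too. The frontier orbitals make a good starting point, with the HOMO of partner A at -5.7 eV at B3LYP-D3(BJ)/ma-def2-SVP (with p functions on hydrogen) facing the LUMO of partner B at -2.1 eV at B3LYP-D3(BJ)/ma-def2-SVP (with p functions on hydrogen). The gap from the HOMO of partner B to the LUMO of partner A at B3LYP-D3(BJ)/ma-def2-SVP (with p functions on hydrogen), 7.8 eV, is larger than the gap from the HOMO of partner A to the LUMO of partner B at B3LYP-D3(BJ)/ma-def2-SVP (with p functions on hydrogen), 3.6 eV.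

Next, the geometry of the new bond. The path has C8-C1 at 1.61 Å at the product end of the path, and the optimised transition state has C8-C1 at 1.94 Å at the transition state. The forecast of 2.05 Å for C8-C1 is 0.11 Å longer than the calculated value and counts as a hit.

How far has the electronic structure moved by then? For this question, charges are IAO charges and bond orders are Wiberg bond orders in the IAO basis, at B3LYP-D3(BJ)/ma-def2-SVP (with p functions on hydrogen). Charges come first, for the two carbons that bond: the path shows -0.71 e on C8 at the reactant end of the path and then -0.51 e on C8 at the transition state. The carbonyl carbon has 0.52 e on C1 at the reactant end of the path and then 0.46 e on C1 at the transition state. The forming bond itself shows a bond order of 0.53 for C8-C1. The neighbouring bonds show a bond order of 1.43 for C1-O2, a bond order of 0.92 for C1-O7 and a bond order of 1.06 for C9-C8. C8-C1 stands at 63% of its change in bond order. The blind forecast that the transition state would be late holds: this is a late transition state.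

That leaves the energies. The step as a whole comes with a 12.1 kcal/mol reaction energy between the minima at the two ends of the path, in free energy (low modes after Grimme, 1 atm) at ωB97M-V/def2-TZVP//B3LYP-D3(BJ)/ma-def2-SVP (with p functions on hydrogen) in a conductor-like polarizable continuum model of dimethyl sulfoxide. On the cost of reaching the saddle point, the 8.8 kcal/mol of electronic energy to distort partner A, the 26.2 kcal/mol of electronic energy to distort partner B and the electronic interaction energy of -25.6 kcal/mol between them add up to the barrier of 9.4 kcal/mol in electronic energy above the separated molecules at B3LYP-D3(BJ)/ma-def2-SVP (with p functions on hydrogen) in a conductor-like polarizable continuum model of dimethyl sulfoxide. The electronic distortion energy of partner A at B3LYP-D3(BJ)/ma-def2-SVP (with p functions on hydrogen) in a conductor-like polarizable continuum model of dimethyl sulfoxide, 8.8 kcal/mol, is smaller than that of partner B, 26.2 kcal/mol. For the climb itself, the calculation gives a barrier that comes to 17.8 kcal/mol above the complex of the two partners, in free energy (low modes after Grimme, 1 atm) at ωB97M-V/def2-TZVP//B3LYP-D3(BJ)/ma-def2-SVP (with p functions on hydrogen) in a conductor-like polarizable continuum model of dimethyl sulfoxide. The blind forecast of 15.0 kcal/mol for the barrier in free energy (low modes after Grimme, 1 atm) above the complex of the two partners at ωB97M-V/def2-TZVP//B3LYP-D3(BJ)/ma-def2-SVP (with p functions on hydrogen) in a conductor-like polarizable continuum model of dimethyl sulfoxide lies 2.8 kcal/mol under the calculated value.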